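The azide `CC[N:4]=[N+:8]=[N-:2]` carries an ethyl group on N4, one end of a chain of three nitrogen atoms. N8, in the middle of the chain, bears the formal positive charge, and N2, at the other end, bears the formal negative charge and has no substituent. The alkyne `C[C:9]#[C:3]C(F)F` has a triple bond between C9 and C3: C9 bears a methyl group, and C3 bears a difluoromethyl group, whose carbon holds two fluorine atoms. Each end of the triple bond thus carries one substituent. The reaction as drawn is `CC[N:4]=[N+:8]=[N-:2].C[C:9]#[C:3]C(F)F>>CC[n:4]1[n:8][n:2][c:3](C(F)F)[c:9]1C`. As drawn, from left to right, this step is a 1,3-dipolar cycloaddition of an azide to an alkyne. Two bonds form, N4-C9 and N2-C3. N4-C9 joins the nitrogen with the ethyl group to the carbon with the methyl group, and N2-C3 joins the unsubstituted nitrogen end to the carbon with the difluoromethyl group. The drawn product `CC[n:4]1[n:8][n:2][c:3](C(F)F)[c:9]1C` has a five-membered ring. That ring holds N4, N8, N2, C3 and C9 in this order, with the ethyl and methyl groups on neighbouring ring atoms and the difluoromethyl group on the ring atom next to N2. Its drawing carries no formal charges, and every atom of the two reactants stays in it.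

The energy profile and the state of these bonds lie beyond what the drawing can say, and the calculation supplies them. Barriers are counted from the complex of the two partners; unless something else is named they are given in electronic energy, in the gas phase, at B3LYP-D3(BJ)/def2-SVP. By bond order is meant the Wiberg bond order in the IAO basis, by charge the IAO charge. The atoms to watch along the path are N4 with C9 and N2 with C3. At 26% of the stretch of the path in which the bonds change the electronic energy at B3LYP-D3(BJ)/def2-SVP in the gas phase is 20.7 kcal/mol above the complex of the two partners, with N4-C9 at 2.25 Å (bond order 0.23), N2-C3 at 2.22 Å (0.24). Where on the path does the transition state lie? The transition state lies at 29% of the stretch of the path in which the bonds change. How high does it stand? The calculation gives a barrier of 20.8 kcal/mol in electronic energy above the complex of the two partners at B3LYP-D3(BJ)/def2-SVP in the gas phase. Beside it stands a barrier of 23.4 kcal/mol in electronic energy above the complex of the two partners at ωB97M-V/def2-TZVP//B3LYP-D3(BJ)/def2-SVP in the gas phase. How far have the bond changes come at that transition state? Judged by how far the bond changes have come at the transition state, 21% on average (under 40% early, over 60% late), the transition state is early; the per cent of the stretch says where it lies on the way, which is another measure. The path runs in one stage.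

Beyond the transition state, the eye goes back to N4 and C9 and to N2 and C3, the atoms of the two new bonds. At 97% of the stretch of the path in which the bonds change the electronic energy at B3LYP-D3(BJ)/def2-SVP in the gas phase is 48.6 kcal/mol below the complex of the two partners, with N4-C9 at 1.46 Å (bond order 1.17), N2-C3 at 1.41 Å (1.25). At 97% of that stretch the path is not yet at its end: the energy there lies 22.0 kcal/mol above the minimum at the product end of the path. The step has a reaction energy in electronic energy between the minima at the two ends of the path at B3LYP-D3(BJ)/def2-SVP in the gas phase that comes to -70.6 kcal/mol.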